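Three bonds are at stake in `C[O:6][C:2]Cl.C[SiH:4](C)c1ccc([N+](=O)[O-])cc1>>C[O:6][C@@H:2](Cl)[Si:4](C)(C)c1ccc([N+](=O)[O-])cc1`: C2-Si4 and C2-H4 form, and Si4-H4 breaks. On the left, C2 carries just two atoms, the oxygen O6 and a chlorine. Si4 carries two methyl groups, a benzene ring with a nitro group para to the silicon, and H4. On the right, C2 carries four atoms: O6, the chlorine, Si4 and the former H4. Si4 and H4, bonded to one another on the left, are both bonded to C2 on the right. Si4 still has four neighbours, with C2 in the place of H4.

As drawn, from left to right, this step is an insertion of a singlet carbene into the Si-H bond of a hydrosilane.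

The saddle point and the minima on both sides were optimised at B3LYP-D3(BJ)/def2-SVP in gas phase, and every other level here is a single point on those geometries. What barrier does the level of the geometry give for this step? What barrier does each of the other levels give for this one saddle point, and what reaction energy? How far does each of those barriers lie from the one at the level of the geometry?

Energies are given in electronic energy at B3LYP-D3(BJ)/def2-SVP in the gas phase and a barrier is counted from the separated molecules, unless something else is named. In the calculation, the step has a 4.3 kcal/mol barrier at B3LYP-D3(BJ)/def2-SVP in the gas phase, in electronic energy, above the separated molecules. The remaining levels are taken one functional after another, each basis set in turn. The single point at the opening level of that series yields a 5.4 kcal/mol barrier at B3LYP-D3(BJ)/6-31G(d)//B3LYP-D3(BJ)/def2-SVP in the gas phase, in electronic energy, above the separated molecules. Next, the calculation gives a 12.1 kcal/mol barrier at B3LYP/def2-SVP//B3LYP-D3(BJ)/def2-SVP in the gas phase, in electronic energy, above the separated molecules. The level after that yields a 13.2 kcal/mol barrier at B3LYP/6-31G(d)//B3LYP-D3(BJ)/def2-SVP in the gas phase, in electronic energy, above the separated molecules. The series closes with a 6.6 kcal/mol barrier at ωB97X-D/def2-SVP//B3LYP-D3(BJ)/def2-SVP in the gas phase, in electronic energy, above the separated molecules.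

Now the reaction energies, in the same order of levels, beginning with the level of the geometry. The step as drawn comes out with a reaction energy of -66.8 kcal/mol at B3LYP-D3(BJ)/def2-SVP in the gas phase, in electronic energy, between the separate, relaxed molecules of the two sides. The next level in the series yields a reaction energy of -64.9 kcal/mol at B3LYP-D3(BJ)/6-31G(d)//B3LYP-D3(BJ)/def2-SVP in the gas phase, in electronic energy, between the separate, relaxed molecules of the two sides. After it stands a reaction energy of -59.2 kcal/mol at B3LYP/def2-SVP//B3LYP-D3(BJ)/def2-SVP in the gas phase, in electronic energy, between the separate, relaxed molecules of the two sides. Then comes a reaction energy of -57.3 kcal/mol at B3LYP/6-31G(d)//B3LYP-D3(BJ)/def2-SVP in the gas phase, in electronic energy, between the separate, relaxed molecules of the two sides. The series closes with a reaction energy of -68.0 kcal/mol at ωB97X-D/def2-SVP//B3LYP-D3(BJ)/def2-SVP in the gas phase, in electronic energy, between the separate, relaxed molecules of the two sides.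

Now each barrier is set against the one at the level of the geometry, again in the same order. Taking the levels in turn, going from B3LYP-D3(BJ)/def2-SVP to B3LYP-D3(BJ)/6-31G(d)//B3LYP-D3(BJ)/def2-SVP, in electronic energy in the gas phase, raises the barrier, counted from the separated molecules, by 1.1 kcal/mol. Next, going from B3LYP-D3(BJ)/def2-SVP to B3LYP/def2-SVP//B3LYP-D3(BJ)/def2-SVP, in electronic energy in the gas phase, raises the barrier, counted from the separated molecules, by 7.8 kcal/mol. Then, going from B3LYP-D3(BJ)/def2-SVP to B3LYP/6-31G(d)//B3LYP-D3(BJ)/def2-SVP, in electronic energy in the gas phase, raises the barrier, counted from the separated molecules, by 8.9 kcal/mol. Lastly, going from B3LYP-D3(BJ)/def2-SVP to ωB97X-D/def2-SVP//B3LYP-D3(BJ)/def2-SVP, in electronic energy in the gas phase, raises the barrier, counted from the separated molecules, by 2.3 kcal/mol.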